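What the forecaster had in this case were the structures, the bonds that change, the level and the medium; it had no number from the calculation. The reaction as drawn is `C([C@]1(c2c[c:4](Cl)[cH:2][c:1](O)c2NC(O1)=O)C(F)(F)F)#CC1CC1.[CH3:7]>>C1(O[C@@](C#CC2CC2)(C2C(N1)=[C:1](O)[C@@H:2]([C:4](Cl)C=2)[CH3:7])C(F)(F)F)=O`. What happens here is an addition of a small carbon radical to a carbon of a six-membered aromatic ring. In the drawing, C2 carries a hydrogen and lies between C1, which bears the hydroxyl group, and C4, which bears chlorine. C7 is the carbon of the methyl radical, and the bond that forms is C2-C7.

The forecaster reasoned that attack at a hydrogen-bearing carbon should be easier than attack at a substituted ring carbon. The forecaster thought the new carbon-carbon bond should outweigh what the ring gives up. The forecaster expected an exothermic step with an early transition state. The methyl radical should be only mildly nucleophilic, and polar effects should be small. Chlorine on C4 should stabilise the developing radical a little through its lone pairs. The forecaster mistakenly thought the ring nitrogen should also help to delocalise the spin, but it sits meta to C2, on a carbon that carries little spin. The carbamate ring and the carbon bearing the trifluoromethyl group should slightly favour attack by a nucleophilic radical. The forecaster wrongly took the hydroxyl group to have little direct influence on the spin, though it sits on C1, a spin-bearing carbon, and conjugates directly with the radical. The forecaster judged that the electronic barrier should lie slightly below that of plain benzene. The forecaster argued that two species becoming one should add a large entropic penalty to the free energy. The forecaster reasoned that the free energy barrier should be that electronic barrier plus the penalty. The forecaster inferred that the early transition state should keep the forming C2-C7 bond long.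

Turning to energies, gas-phase free energy (Grimme's treatment of low modes, 298 K, 1 atm) is meant, measured from the isolated molecules. Both geometries and energies were obtained with OrbMol v2, a neural network potential. The calculation arrives at a 17.8 kcal/mol barrier. The blind guess of 17.5 kcal/mol for the barrier lies 0.3 kcal/mol under the calculated value. The step as a whole carries a reaction energy of -6.4 kcal/mol between the isolated, relaxed molecules of the two sides. One initial conformer stands behind the barrier.

The ring bonds at C2 come next. The computed structures begin with C2-C4 of length 1.39 Å at the path's reactant end and C1-C2 at 1.38 Å in the path's first minimum. The pair then stands at C2-C4 at 1.42 Å in the transition state and C1-C2 at 1.41 Å at the saddle. Beyond that come C2-C4 at 1.50 Å at the path's product end and C1-C2 at 1.50 Å at the path's product end. The new bond shows C2-C7 of length 1.54 Å at the path's end and C2-C7 at 2.18 Å at the saddle point. The forecast of 2.29 Å for C2-C7 is 0.11 Å longer than the calculated value. The potential mimics ωB97M-V in def2-TZVPD. The energy of the separated reactants was raised by four tenths of a kcal/mol, a correction fitted to DFT on steps of this kind.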